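The reactant end of the path holds the two partners with every bond as drawn: `O=C1CC/[N+:8](=[CH:9]\C2CCC2)[N-:5]1.[CH2:6]=[O:4]>>O=C1CC[N:8]2[C@@H:9](C3CCC3)[CH2:6][O:4][N:5]12`. The step drawn here, read from left to right, is a 1,3-dipolar cycloaddition of an azomethine imine to a carbonyl group. This way round is one of two ways in which these two partners could add; calculation alone does not settle which way such partners take in an experiment.

The ring partner, `O=C1CC/[N+:8](=[CH:9]\C2CCC2)[N-:5]1`, is a five-membered ring made of N5, N8, two methylene groups and a carbonyl carbon. N5 carries the formal negative charge and is bonded to that carbonyl carbon. N8 carries the formal positive charge and a double bond to C9. C9 bears one hydrogen and a cyclobutyl group. The other partner, `[CH2:6]=[O:4]`, has a double bond between C6 and O4, and C6 bears two hydrogens.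

Two bonds form as drawn: C9-C6 forms, and N5-O4 forms. C9-N8 drops to a single bond, and C6-O4 drops to a single bond. The product, `O=C1CC[N:8]2[C@@H:9](C3CCC3)[CH2:6][O:4][N:5]12`, has two five-membered rings that share a bond. The new ring runs through N8, C9, C6, O4 and N5. The ring carbonyl group and the cyclobutyl group stay as drawn.

The path now needs its measures. From here on, unless the sentence names something else, read every energy as electronic energy at B3LYP-D3(BJ)/def2-SVP in the gas phase and every barrier as measured from the complex of the two partners. In the same way, by bond order is meant the Wiberg bond order in the IAO basis, by charge the IAO charge.

Two pairs of atoms carry the story: C9 with C6, and N5 with O4. What separates each pair on the way up to the transition state? In the calculation, 50% of the way along the stretch of the path in which the bonds change, the electronic energy at B3LYP-D3(BJ)/def2-SVP in the gas phase lies 20.0 kcal/mol above the complex of the two partners; C9-C6 measures 1.98 Å (bond order 0.41), N5-O4 measures 2.31 Å (0.17).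

Where does the transition state lie? The transition state lies at 64% of the stretch of the path in which the bonds change.

How far have the two new bonds come at that saddle point? Early or late is judged here by the bond orders: on average the two forming bonds have come 53% of their way at the transition state (early under 40%, late over 60%), which makes it central; the place on the way, in per cent of the stretch, is a second measure.

Which of C9-C6 and N5-O4 has come further there? At the transition state, C9-C6 is further along than N5-O4.

How high is the saddle point? The calculation gives a 21.9 kcal/mol barrier at B3LYP-D3(BJ)/def2-SVP in the gas phase, in electronic energy, above the complex of the two partners, and next to it stands a 23.7 kcal/mol barrier at ωB97M-V/def2-TZVP//B3LYP-D3(BJ)/def2-SVP in the gas phase, in electronic energy, above the complex of the two partners.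

Do C9-C6 and N5-O4 change together, or one after the other? Along the path C9-C6 changes before N5-O4. C9-C6 is half changed at 54% of the stretch of the path in which the bonds change, and N5-O4 is half changed at 74% of that stretch. The path runs in two stages through a single transition state, with no minimum between them.

Past the saddle point, the atoms to look at are again N5 and O4, with C9 and C6 beside them. Here the calculation places them as follows: 99% of the way along the stretch of the path in which the bonds change, the electronic energy at B3LYP-D3(BJ)/def2-SVP in the gas phase lies 19.6 kcal/mol above the complex of the two partners; C9-C6 measures 1.57 Å (bond order 0.93), N5-O4 measures 1.66 Å (0.72). Over the whole step the calculation finds an 18.7 kcal/mol reaction energy at B3LYP-D3(BJ)/def2-SVP in the gas phase, in electronic energy, between the minima at the two ends of the path.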